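The forecaster was given the two structures, the bond that changes, the level, the medium and the question, and it saw no number of the calculation: no energy, no length, no charge, no orbital. What it could read was the connectivity. What it could not see was how any energy or distance comes out along the path.

The reaction as drawn is `CO[C:8](=O)[CH-:2]S(C)(=O)=O.CO[C:1](=O)[C:7](Br)=[CH2:4]>>CO[C:8](=O)[C@@H:2](S(C)(=O)=O)[CH2:4]/[C:7](Br)=[C:1](\[O-])OC`. As drawn, from left to right, this step is a conjugate addition to an unsaturated carbonyl compound. Partner A is `CO[C:8](=O)[CH-:2]S(C)(=O)=O`, which bears C2 and C8, and partner B is `[CH2:4]=[C:7](Br)[C:1](=O)OC`, which bears C1, C4 and C7. In partner A the carbon C2 carries the formal negative charge and one hydrogen, and it is bonded to a methylsulfonyl group and to C8, the carbonyl carbon of a methyl ester. In partner B the terminal methylene carbon C4 is double-bonded to C7. C7 bears a bromine atom and is joined to C1, the carbonyl carbon of a second methyl ester. As drawn, one new bond forms, C2-C4. C4-C7 drops to a single bond, C7-C1 rises to a double bond, the bond from C1 to its carbonyl oxygen drops to a single bond, and the formal negative charge ends on that oxygen atom.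

From these structures the forecaster reasoned that the ester and sulfonyl groups would share the negative charge of C2. It expected that sharing to weaken the nucleophile and to raise the barrier. The forecaster thought the ester at C1 would make the alkene a good acceptor. It reasoned that the bromine on C7 would stabilise inductively the negative charge arriving at that carbon, and that this would lower the barrier. The forecaster judged that the two influences would offset each other in one figure for the barrier. The forecaster also argued that charge transfer into the acceptor would release energy, and that bond formation would therefore begin with the nucleophile still at a distance. It reasoned that C2-C4 would be long at the transition state, and that the transition state would be early.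

The geometry comes up for inspection ahead of any energy. The calculation locates a saddle point with a single imaginary frequency of 240i cm-1. Along the path the bonds change in one stage. The optimised structure has C2-C4 measuring 2.20 Å at the transition state. The forecast of 2.25 Å for C2-C4 came out 0.05 Å too long, which counts as a hit. Next along the path comes C2-C4 measuring 1.56 Å at the product end of the path.

By bond order is meant the Wiberg bond order in the IAO basis, by charge the IAO charge, at B3LYP-D3(BJ)/ma-def2-SVP (with p functions on hydrogen). How far have the bonds come at the saddle point? The new bond shows a bond order of 0.38 for C2-C4 at the transition state, and C2-C4 has made 39% of its change in bond order. Within partner B the computed structure has a bond order of 1.50 for C4-C7 and a bond order of 1.16 for C7-C1. Partner A contributes a bond order of 1.15 for C8-C2. Concerning the position on the path, the blind forecast that the transition state would be early holds: the transition state is early.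

The energies remain. Here the level is ωB97M-V/def2-TZVP//B3LYP-D3(BJ)/ma-def2-SVP (with p functions on hydrogen) in a conductor-like polarizable continuum model of dimethyl sulfoxide, energies are told in electronic energy and a barrier is measured from the separated molecules, save where something else is named; the geometries were optimised in that medium too. Which frontier orbitals face each other across the two partners? Partner A has the HOMO of partner A at -5.7 eV at B3LYP-D3(BJ)/ma-def2-SVP (with p functions on hydrogen) and the LUMO of partner A at 0.3 eV at B3LYP-D3(BJ)/ma-def2-SVP (with p functions on hydrogen). Partner B has the HOMO of partner B at -7.5 eV at B3LYP-D3(BJ)/ma-def2-SVP (with p functions on hydrogen) and the LUMO of partner B at -2.1 eV at B3LYP-D3(BJ)/ma-def2-SVP (with p functions on hydrogen). The gap from the HOMO of partner B to the LUMO of partner A at B3LYP-D3(BJ)/ma-def2-SVP (with p functions on hydrogen), 7.8 eV, is larger than the gap from the HOMO of partner A to the LUMO of partner B at B3LYP-D3(BJ)/ma-def2-SVP (with p functions on hydrogen), 3.6 eV. Between the two molecules, partner A has given up 0.36 e of charge at the transition state, and partner B has taken up 0.36 e of charge at the transition state. The nucleophilic carbon carries a charge of -0.70 e on C2 at the reactant end of the path and a charge of -0.56 e on C2 at the transition state. Its counterpart in the new bond carries a charge of -0.22 e on C4 at the reactant end of the path and a charge of -0.20 e on C4 at the transition state.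

What does it cost to bring the partners into that geometry, and what do they get back? The electronic distortion energy of partner B at B3LYP-D3(BJ)/ma-def2-SVP (with p functions on hydrogen) in a conductor-like polarizable continuum model of dimethyl sulfoxide, 7.5 kcal/mol, is larger than that of partner A, 4.0 kcal/mol. Against this cost stands an electronic interaction energy of -11.9 kcal/mol between the two distorted partners at the transition state at B3LYP-D3(BJ)/ma-def2-SVP (with p functions on hydrogen) in a conductor-like polarizable continuum model of dimethyl sulfoxide. The step as a whole has a reaction energy of -14.0 kcal/mol between the separate, relaxed molecules of the two sides, in electronic energy at ωB97M-V/def2-TZVP//B3LYP-D3(BJ)/ma-def2-SVP (with p functions on hydrogen) in a conductor-like polarizable continuum model of dimethyl sulfoxide.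

Now the height of the climb, the last question. One figure for it is a barrier of 6.0 kcal/mol above the separated molecules, in electronic energy at M06-2X/def2-TZVP//B3LYP-D3(BJ)/ma-def2-SVP (with p functions on hydrogen) in a conductor-like polarizable continuum model of dimethyl sulfoxide. The second figure is a barrier of 5.8 kcal/mol above the separated molecules, in electronic energy at ωB97M-V/def2-TZVP//B3LYP-D3(BJ)/ma-def2-SVP (with p functions on hydrogen) in a conductor-like polarizable continuum model of dimethyl sulfoxide. The blind forecast of 14.0 kcal/mol for the barrier in electronic energy above the separated molecules at ωB97M-V/def2-TZVP//B3LYP-D3(BJ)/ma-def2-SVP (with p functions on hydrogen) in a conductor-like polarizable continuum model of dimethyl sulfoxide came out 8.2 kcal/mol too high.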